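`COc1ccccc1[C:5](=[O:9])[Si:1](C)(C)C>>COc1ccccc1[C:5][O:9][Si:1](C)(C)C`

`C[Si:1](C)(C)[C:5](c1cccc(C#N)c1)=[O:9]>>C[Si:1](C)(C)[O:9][C:5]c1cccc(C#N)c1`

As drawn, from left to right, either reaction is a 1,2-shift of silicon from carbon to oxygen in an acylsilane.

The single change between the two structures is the aryl group on C5: a 2-methoxyphenyl ring in the 2-methoxyphenyl member, a 3-cyanophenyl ring in the 3-cyanophenyl member. Each molecule is an acylsilane. C5 is the carbonyl carbon, double-bonded to O9, and it also carries the aryl ring and Si1. Three methyl groups complete the silicon. In the 2-methoxyphenyl member the methoxy group stands on the ring carbon next to the one bonded to C5. In the 3-cyanophenyl member the cyano group stands two ring carbons away from the one bonded to C5. The changed aryl group therefore sits directly on an atom that loses a bond, while the methoxy and cyano groups stand out on the ring, off the reacting atoms.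

The bond changes are common to the two reactions. The Si1-O9 bond forms, the Si1-C5 bond breaks, and C5-O9 drops to a single bond. Each product is a siloxycarbene: C5 is left bonded to the aryl ring and O9, and O9 links C5 to Si1.

The two barriers have the same kind of zero: the reactant at its lowest located minimum; which barrier is the lower is said only for gaps over 1.0 kcal/mol; the numbers compared are electronic energies in the gas phase; the geometries come from B3LYP-D3(BJ)/def2-SVP for both levels.

The barriers at B3LYP/def2-SVP are 35.9 kcal/mol for the 2-methoxyphenyl member and 34.0 kcal/mol for the 3-cyanophenyl member; the gap is 1.9 kcal/mol, and the lower barrier is the 3-cyanophenyl member's.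

The 2-methoxyphenyl member comes to a barrier of 36.8 kcal/mol at B3LYP-D3(BJ)/def2-SVP, the 3-cyanophenyl member to one of 36.2 kcal/mol; the gap, 0.6 kcal/mol, is too close to call.

From B3LYP/def2-SVP to B3LYP-D3(BJ)/def2-SVP the 2-methoxyphenyl member's barrier moves by +0.9 kcal/mol and the 3-cyanophenyl member's by +2.2 kcal/mol; with its sign, as the 3-cyanophenyl member's barrier less the 2-methoxyphenyl member's, the gap reads -1.9 kcal/mol and then -0.6 kcal/mol: a move of 1.3 kcal/mol.

Among 98 counted pairs that 80 reactions of the class form, barriers move by 1.6 kcal/mol in the median, gaps by 0.3 kcal/mol, each taken without its sign; in eight of ten pairs the gap moves by 0.5 kcal/mol at most; among the 61 pairs with a called gap at B3LYP/def2-SVP the order is the same at B3LYP-D3(BJ)/def2-SVP for 56, the other way round for none and too close to call for 5; this pair is one of those counted.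

Turning to a further pair of the class, the estimate of the gap at B3LYP-D3(BJ)/def2-SVP is the gap at B3LYP/def2-SVP, to within 0.5 kcal/mol in eight cases of ten; the barriers themselves move at least twice as far: 1.6 kcal/mol in the median against 0.3 kcal/mol; what is counted is what the change of level does to a pair's gap, not the error of either level.

For this pair the gap's move is 1.3 kcal/mol: beyond the 0.5 kcal/mol that covers eight cases of ten; the 3-cyanophenyl member has the lower barrier at B3LYP/def2-SVP; at B3LYP-D3(BJ)/def2-SVP the two are too close to call.

How often such an estimate holds was counted on some computed cases of the class; for further cases it may hold less often.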